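I start with what is drawn. The reactant is `CC(=N/N)/C(C)=C/O`, and with labels it is `C[C:6](=[N:3]/N)/[C:2](C)=[CH:4]/O`. Four atoms matter: N3, C6, C2, C4. N3 carries an amino group and is doubly bonded to C6. C6 carries a methyl group. C2 carries the other methyl group and is doubly bonded to C4. C4 carries a hydroxyl group and one hydrogen.

The product is `C[C:2]1=[C:6](C)[N:3](N)[C@@H:4]1O`. I compare the two drawings. C4-N3 forms, and that closes a ring of four atoms. C2-C4 drops to a single bond. C6-C2 rises to a double bond. C6-N3 drops to a single bond. No bond breaks outright. I commit to that list and move on.

What would one expect from the structures alone? The forecaster reasoned that closing so small a ring from an open conjugated chain should be costly. It reasoned that the methyl groups would be spectators and that the hydroxyl and amino groups would help only mildly. The forecaster therefore expected a high barrier. The forecaster thought the product would lie well above the reactant, so it expected a late transition state. It pictured the new bond forming smoothly, so the path should run in one stage through a single saddle point.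

Now I walk the path. I need conventions before I look at anything. On energies: unless something else is named, an energy here is an electronic energy at B3LYP-D3(BJ)/def2-SVP in the gas phase, and a barrier is counted from the minimum at the reactant end of the path. On bonding: charges are IAO charges and bond orders are Wiberg bond orders in the IAO basis.

The thing to watch is the gap between the two ends of the chain. Where is the top of the path, and where do the ends stand there? The calculation gives that at 67% of the stretch of the path in which the bonds change the electronic energy at B3LYP-D3(BJ)/def2-SVP in the gas phase is 53.5 kcal/mol above the minimum at the reactant end of the path, with C4-N3 at 2.17 Å (bond order 0.45). For the climb the calculation gives a barrier of 53.5 kcal/mol in electronic energy above the minimum at the reactant end of the path at B3LYP-D3(BJ)/def2-SVP in the gas phase. On the same geometries the calculation also gives a barrier of 52.1 kcal/mol in electronic energy above the minimum at the reactant end of the path at ωB97M-V/def2-TZVP//B3LYP-D3(BJ)/def2-SVP in the gas phase.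

On the height of the barrier: the blind forecast of 42.0 kcal/mol for the barrier in electronic energy above the minimum at the reactant end of the path at B3LYP-D3(BJ)/def2-SVP in the gas phase came out 11.5 kcal/mol too low.

Next question: where does the saddle point sit among the bond changes? On the position: the blind forecast that the transition state would be late does not hold: judged by how far the bond changes have come, the transition state is central.

I go on past the top. What I want to see now is the ring at the product end of the stretch. I keep my eye on the same pair of atoms and on the energy. The calculation gives that at 99% of the stretch of the path in which the bonds change the electronic energy at B3LYP-D3(BJ)/def2-SVP in the gas phase is 34.5 kcal/mol above the minimum at the reactant end of the path, with C4-N3 at 1.63 Å (bond order 0.85).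

One question remains: how the bond changes are spread along the path. On the shape of the path: the blind forecast that the path would run in one stage holds: along the path the bonds change in one stage.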